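A: Start with the ring as drawn, `C[SiH:6](C)[C@H:7]1[CH:9]=[CH:2][CH:3]=[C:4]1c1ccc(F)cc1`. It is a five-membered carbon ring. C7 carries a hydrogen and the dimethylsilyl group, whose silicon is Si6. One ring neighbour of C7 is C9, which bears only a hydrogen. The other is C4, which bears the fluorophenyl group.

B: The silicon has two ring neighbours to reach, then. What does each move do to the bonds?

A: In path 1, `C[SiH:6](C)[C@H:7]1[CH:9]=[CH:2][CH:3]=[C:4]1c1ccc(F)cc1>>C[SiH:6](C)[C@@H:9]1[CH:7]=[C:4](c2ccc(F)cc2)[CH:3]=[CH:2]1`, Si6-C9 forms and Si6-C7 breaks. C7-C4 and C2-C3 rise to double bonds, while C9-C2 and C3-C4 drop to single bonds.

B: And path 2?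

A: There, `C[SiH:6](C)[C@H:7]1[CH:9]=[CH:2][CH:3]=[C:4]1c1ccc(F)cc1>>C[SiH:6](C)[C@@:4]1(c2ccc(F)cc2)[CH:7]=[CH:9][CH:2]=[CH:3]1`, Si6-C4 forms and Si6-C7 breaks as well. C7-C9 and C3-C2 rise to double bonds, while C4-C3 and C2-C9 drop to single bonds. C4 ends up carrying both the silicon and the aryl group.

B: What would someone reason from those drawings alone, with no numbers in hand?

A: The forecaster reasoned that in path 2 the silicon would have to approach a carbon already bearing the aryl group. It thought that C4 would be pulled out of conjugation with that group as the shift went on. The forecaster reasoned that in path 1 the aryl group would stay on a trigonal carbon and keep its conjugation. The forecaster judged that the product of path 2 would be less stable than that of path 1. The forecaster expected that path 1 would have the lower barrier, and it guessed a size for the gap. For the energies, unless something else is named, an energy here is an electronic energy at ωB97M-V/def2-TZVP on geometries from B3LYP-D3(BJ)/def2-SVP in the gas phase, and a barrier is counted from the reactant at its lowest located minimum. On the ordering, the blind forecast that path 1 would have the lower barrier holds: the barrier in electronic energy above the reactant at its lowest located minimum at ωB97M-V/def2-TZVP//B3LYP-D3(BJ)/def2-SVP in the gas phase on path 2, 15.1 kcal/mol, is higher than that on path 1, 13.5 kcal/mol. The blind forecast of 2.5 kcal/mol for the gap by which path 1 would lie below the other, both barriers taken in electronic energy above the reactant at its lowest located minimum at ωB97M-V/def2-TZVP//B3LYP-D3(BJ)/def2-SVP in the gas phase, came out 0.9 kcal/mol too large, which counts as a hit.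

B: Where does the calculation leave the two paths?

A: Path 1 is favoured over path 2, of the paths computed. Stated as a gap, the barrier in electronic energy above the reactant at its lowest located minimum at ωB97M-V/def2-TZVP//B3LYP-D3(BJ)/def2-SVP in the gas phase of path 2 lies 1.6 kcal/mol above that of path 1.

B: How far has the new silicon-carbon bond come at each transition state?

A: Charges are IAO charges and bond orders are Wiberg bond orders in the IAO basis, at B3LYP-D3(BJ)/def2-SVP. Si6-C9 stands at 49% of its change in bond order at the transition state of path 1, and Si6-C4 stands at 50% of its change in bond order at the transition state of path 2. At the transition state of path 1, Si6-C7 and Si6-C9 are about equally far along, and at the transition state of path 2, Si6-C7 and Si6-C4 are about equally far along. Along the whole path, the transition state is central in both paths.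

B: And the bond being given up?

A: The two paths are about the same in the share of its change in bond order that Si6-C7 has made, the charge on Si6 and the charge on C7, all at the transition state.

B: What about the receiving carbons, C9 and C4?

A: The optimised structures carry -0.23 e on C9 at the transition state of path 1 and -0.09 e on C4 at the transition state of path 2.

B: Now the products, `C[SiH](C)[C@H]1C=CC(c2ccc(F)cc2)=C1` and `C[SiH](C)C1(c2ccc(F)cc2)C=CC=C1`. Silicon ends on a carbon bearing a hydrogen in the first and on the aryl carbon in the second. What separates them in energy?

A: The reaction energy in electronic energy between the separate, relaxed molecules of the two sides at ωB97M-V/def2-TZVP//B3LYP-D3(BJ)/def2-SVP in the gas phase on path 1, 1.2 kcal/mol, is lower than that on path 2, 5.3 kcal/mol.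

B: And the barriers from the geometry calculation itself?

A: The barrier in electronic energy above the reactant at its lowest located minimum at B3LYP-D3(BJ)/def2-SVP in the gas phase on path 2, 17.4 kcal/mol, is higher than that on path 1, 15.1 kcal/mol.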